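Compare the boat and chair paths from `[CH2:4]=[CH:5][O:1][CH2:9][C:8](=[CH2:3])OCC` to `C=C(CCC=O)OCC`: what barrier does each path have, and what sets their transition states apart?

Start with the groups on the reacting atoms. C8 bears the ethoxy group and is joined to two carbons: the methylene end C3 by a double bond and the methylene C9 by a single bond. C9 is bonded to O1, and O1 carries the vinyl unit, with the methine C5 on oxygen and the methylene end C4 at its terminus. No other substituent stands on C3, C4, C5 or C9.

The change is `CCO[C:8]([CH2:9][O:1][CH:5]=[CH2:4])=[CH2:3]>>CCO[C:8](=[CH2:9])[CH2:3][CH2:4][CH:5]=[O:1]`. C4-C3 forms and O1-C9 breaks. C5-O1 rises to a double bond and C9-C8 rises to a double bond, while C4-C5 drops to a single bond and C8-C3 drops to a single bond. Both paths make and break exactly these bonds and lead to the same product. In both, the reacting atoms form a ring of six atoms. The paths go by the name of that ring's shape: boat on one, chair on the other.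

The forecaster reasoned that an unconstrained shift of this type would intrinsically favour the chair. The forecaster argued that the chair would stagger the six atoms and keep the two fragments apart. The boat should stack C5 against C8 in an eclipsed relation and should give poorer orbital overlap. The forecaster thought that the ethoxy group on C8 would add a further penalty in the boat. It reasoned that no ring constraint or large terminal group would work for the boat. The forecaster expected that the chair path would have the lower barrier, with a gap typical of such a shift plus that penalty.

The level is ωB97M-V/def2-TZVP//B3LYP-D3(BJ)/def2-SVP in the gas phase and the energies are given in electronic energy, unless something else is named; a barrier is counted from the reactant at its lowest located minimum. The blind forecast that the chair path would have the lower barrier holds: the barrier in electronic energy above the reactant at its lowest located minimum at ωB97M-V/def2-TZVP//B3LYP-D3(BJ)/def2-SVP in the gas phase on the boat path, 40.9 kcal/mol, is higher than that on the chair path, 37.9 kcal/mol. On the size of the gap, the blind forecast of 6.0 kcal/mol for the gap by which the chair path would lie below the other, both barriers taken in electronic energy above the reactant at its lowest located minimum at ωB97M-V/def2-TZVP//B3LYP-D3(BJ)/def2-SVP in the gas phase, came out 3.0 kcal/mol too large. In the calculation, the chair path is favoured over the boat path, of the paths computed, and the barrier in electronic energy above the reactant at its lowest located minimum at ωB97M-V/def2-TZVP//B3LYP-D3(BJ)/def2-SVP in the gas phase of the chair path lies 3.0 kcal/mol below that of the boat path.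

What sets the two transition states apart? The place to look is the bonds that change. Bond orders are Wiberg bond orders in the IAO basis, at B3LYP-D3(BJ)/def2-SVP. The two paths are about the same in the mean share of their change in bond order that the two forming and breaking bonds have made, the share of its change in bond order that C4-C3 has made, the share of its change in bond order that O1-C9 has made and the synchronicity, all at the transition state. There remains the question within each ring: which of the two bonds, the one forming or the one breaking, has moved on by the saddle point? At the boat transition state, O1-C9 is further along than C4-C3, and at the chair transition state, O1-C9 is further along than C4-C3.

Now the product side, where both paths end in one and the same structure. The reaction energy in electronic energy between the separate, relaxed molecules of the two sides at ωB97M-V/def2-TZVP//B3LYP-D3(BJ)/def2-SVP in the gas phase on the boat path, -18.9 kcal/mol, and that on the chair path, -18.9 kcal/mol, are about the same.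

How do the barriers read at the level used for the geometries? The barrier in electronic energy above the reactant at its lowest located minimum at B3LYP-D3(BJ)/def2-SVP in the gas phase on the chair path, 31.4 kcal/mol, is lower than that on the boat path, 34.3 kcal/mol.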